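`CC(C)(C)/[N:1]=[C:7](\C)[N:8](C)[C:3](C)=O`

Student: Which bonds change in this amidine, and where does the acetyl group end up?

Tutor: Begin with what sits on the reacting atoms. N1 carries a tert-butyl group, N8 carries a methyl group and an acetyl group, and C7, the carbon between the two nitrogens, carries a methyl group of its own. The reaction as drawn is `CC(C)(C)/[N:1]=[C:7](\C)[N:8](C)[C:3](C)=O>>CC(C)(C)[N:1]([C:3](C)=O)/[C:7](C)=[N:8]/C`. As drawn, from left to right, this step is a 1,3-shift of an acyl group between the two nitrogens of an amidine.

Take the reactant atom by atom. C7 has a double bond to N1 and a single bond to N8. N8 has three neighbours: C7, its methyl carbon and C3. C3 is the carbonyl carbon of the acetyl group, and it bears a methyl group and a doubly bound oxygen. N1 has two neighbours: C7 and the quaternary carbon of the tert-butyl group. N1 and C3 share no bond in the reactant, and the path between them runs through C7 and N8. Both sides of the arrow hold the same atoms, and neither side is drawn with a formal charge.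

Now read across the arrow. Four bonds change, all of them among N1, C7, N8 and C3. One bond forms and one breaks, and the other two change their order. C3-N8 breaks. C3-N1 forms. N8-C7 rises to a double bond. C7-N1 drops to a single bond.

In the product, N1 bears the acetyl group as well as the tert-butyl group and has a single bond to C7. N8 now has two neighbours, its methyl carbon and C7, with a double bond to C7. C7 keeps its methyl group. B3LYP-D3(BJ)/def2-SVP for energies, geometries and harmonic frequencies alike, an ideal gas at 298.15 K and 1 atm; in this class one molecule passes through the saddle point, and barriers count from the reactant at its lowest located minimum. Added here are the changes in zero-point energy and thermal enthalpy and the entropy term, which is minus the temperature times the change in entropy. The barrier goes from 26.4 kcal/mol in electronic energy to 25.4 kcal/mol in free energy: by -1.0 kcal/mol. In the 59 reactions counted for this class the median correction is -1.3 kcal/mol, four in five from -2.1 kcal/mol to -0.5 kcal/mol; here it lies inside that range. Among these reactions a correction of -1.3 kcal/mol brought the electronic barrier to the one in free energy, within a margin of 0.8 kcal/mol, in at least four cases in five. 26.4 kcal/mol less 1.3 kcal/mol leaves 25.1 kcal/mol; computed: 25.4 kcal/mol; the gap, 0.3 kcal/mol, lies inside the margin.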